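What barrier does the step `O=[C:6]=[C:9](Cl)Cl.COC(=O)C[C:3]#[C:8]C(F)(F)F>>COC(=O)C[C:3]1=[C:8](C(F)(F)F)[C:9](Cl)(Cl)[C:6]1=O` have, and how far does that number differ from level to level?

Two new bonds have to be made, C9-C8 and C6-C3. No bond has to break outright. C9-C6 drops to a single bond, and C3-C8 drops to a double bond. In the reactants, C6 carries the oxygen and C9 carries the two chlorine atoms. C3 carries the methylene group that leads to the ester group, and C8 carries the trifluoromethyl group. The drawn product has a four-membered ring. The step drawn here, read from left to right, is a [2+2] cycloaddition of a ketene with an alkyne to a cyclobutenone.

The saddle point and the minima on both sides were optimised at B3LYP-D3(BJ)/def2-SVP, and every other level is a single point on those geometries. Three questions are open. How high is the barrier at the level of the geometry? What does going to each single-point level do to that number? And what reaction energy belongs to each level? For the numbers that come, here the level is B3LYP-D3(BJ)/def2-SVP in the gas phase, energies are told in electronic energy and a barrier is measured from the separated molecules, save where something else is named.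

The shifts come one level at a time, beginning with the first single point: from B3LYP-D3(BJ)/def2-SVP to M06-2X/6-31G(d)//B3LYP-D3(BJ)/def2-SVP the barrier, counted from the separated molecules, rises by 6.3 kcal/mol; both barriers are in electronic energy in the gas phase. The second single point differs from that one in its basis set alone, and from B3LYP-D3(BJ)/def2-SVP to M06-2X/def2-TZVP//B3LYP-D3(BJ)/def2-SVP the barrier, counted from the separated molecules, rises by 10.4 kcal/mol; both barriers are in electronic energy in the gas phase. The third turns to a different functional and a different basis set, and from B3LYP-D3(BJ)/def2-SVP to ωB97X-D/6-311+G(d,p)//B3LYP-D3(BJ)/def2-SVP the barrier, counted from the separated molecules, rises by 8.4 kcal/mol; both barriers are in electronic energy in the gas phase. The fourth differs from the third in its basis set alone, and from B3LYP-D3(BJ)/def2-SVP to ωB97X-D/def2-TZVP//B3LYP-D3(BJ)/def2-SVP the barrier, counted from the separated molecules, rises by 10.7 kcal/mol; both barriers are in electronic energy in the gas phase.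

Now the barriers themselves, in the same order and headed by the level of the geometry. Taken level after level on the same structures (the saddle point and the minima on both sides, from B3LYP-D3(BJ)/def2-SVP), the barrier in electronic energy above the separated molecules in the gas phase reads 13.4 kcal/mol at B3LYP-D3(BJ)/def2-SVP, 19.7 kcal/mol at M06-2X/6-31G(d), 23.8 kcal/mol at M06-2X/def2-TZVP, 21.8 kcal/mol at ωB97X-D/6-311+G(d,p) and 24.1 kcal/mol at ωB97X-D/def2-TZVP.

Now the reaction energies, in that order again. The calculation places the step at a reaction energy of -59.5 kcal/mol in electronic energy between the separate, relaxed molecules of the two sides at B3LYP-D3(BJ)/def2-SVP in the gas phase. The first single point yields a reaction energy of -60.4 kcal/mol in electronic energy between the separate, relaxed molecules of the two sides at M06-2X/6-31G(d)//B3LYP-D3(BJ)/def2-SVP in the gas phase, and the second yields a reaction energy of -52.1 kcal/mol in electronic energy between the separate, relaxed molecules of the two sides at M06-2X/def2-TZVP//B3LYP-D3(BJ)/def2-SVP in the gas phase. The third single point yields a reaction energy of -59.9 kcal/mol in electronic energy between the separate, relaxed molecules of the two sides at ωB97X-D/6-311+G(d,p)//B3LYP-D3(BJ)/def2-SVP in the gas phase, and the fourth yields a reaction energy of -56.0 kcal/mol in electronic energy between the separate, relaxed molecules of the two sides at ωB97X-D/def2-TZVP//B3LYP-D3(BJ)/def2-SVP in the gas phase.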